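Two bonds are at stake in `Fc1ccccc1[C:2]#[C:5][CH2:4][S:7][CH:9]=[CH2:6]>>Fc1ccccc1[C:2]([CH2:6][CH:9]=[S:7])=[C:5]=[CH2:4]`: C6-C2 forms and S7-C4 breaks. The step drawn here, read from left to right, is a propargyl Claisen-type [3,3]-sigmatropic rearrangement to an allene. In the reactant, S7 links the methylene carbon C4 to the vinyl carbon C9, whose partner C6 is the terminal methylene carbon. C4 is attached to the alkyne carbon C5, and the other alkyne carbon, C2, bears the fluorophenyl ring. C6 and C2 are thus the two ends of the chain C6, C9, S7, C4, C5, C2, and S7-C4 is its middle bond. Along that chain the drawn bonds rearrange: C9-S7 rises to a double bond, C6-C9 drops to a single bond and C4-C5 rises to a double bond. C5-C2, a triple bond in the reactant, is a double bond in the product. The product `[CH2:4]=[C:5]=[C:2]([CH2:6][CH:9]=[S:7])c1ccccc1F` holds an allene running from C2 through C5 to C4, and a carbon-sulfur double bond at the end of the new side chain on C2.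

At the saddle point the reacting atoms form a ring of six atoms. That saddle point and the minima on both sides were optimised at B3LYP-D3(BJ)/def2-SVP in the gas phase, and every other level is a single point on those geometries. How high is the barrier at the level of the geometry? How far does the number differ at the other levels? And what energy separates reactant and product at each?

Energies are given in electronic energy at B3LYP-D3(BJ)/def2-SVP in the gas phase and a barrier is counted from the reactant at its lowest located minimum, unless something else is named. Take the differences between levels to begin with. Going from B3LYP-D3(BJ)/def2-SVP to B3LYP/6-31G(d)//B3LYP-D3(BJ)/def2-SVP, in electronic energy in the gas phase, moves the barrier, counted from the reactant at its lowest located minimum, by 1.0 kcal/mol: the two values count as about the same. For the saddle point on these same structures, going from B3LYP-D3(BJ)/def2-SVP to PBE0-D3(BJ)/def2-TZVP//B3LYP-D3(BJ)/def2-SVP, in electronic energy in the gas phase, raises the barrier, counted from the reactant at its lowest located minimum, by 2.5 kcal/mol. What, then, are the barriers themselves? Level after level on the same structures (the saddle point and the minima on both sides, from B3LYP-D3(BJ)/def2-SVP), the barrier in electronic energy above the reactant at its lowest located minimum in the gas phase reads 22.6 kcal/mol at B3LYP-D3(BJ)/def2-SVP, 23.6 kcal/mol at B3LYP/6-31G(d) and 25.1 kcal/mol at PBE0-D3(BJ)/def2-TZVP.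

Reactant and product remain, with the allene now formed. For the step as drawn, the calculation arrives at a reaction energy of -5.4 kcal/mol at B3LYP-D3(BJ)/def2-SVP in the gas phase, in electronic energy, between the reactant and the product, each at its lowest located minimum. A single point on these minima yields a reaction energy of -4.0 kcal/mol at B3LYP/6-31G(d)//B3LYP-D3(BJ)/def2-SVP in the gas phase, in electronic energy, between the reactant and the product, each at its lowest located minimum. The remaining single point yields a reaction energy of -2.6 kcal/mol at PBE0-D3(BJ)/def2-TZVP//B3LYP-D3(BJ)/def2-SVP in the gas phase, in electronic energy, between the reactant and the product, each at its lowest located minimum.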